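Let us put the step on the board and take our time with it: `C[Si](C)(C)O/[CH:1]=[CH:2]/[CH2:7][O:4][C:9](C)=[NH:3]>>C[Si](C)(C)O[C@H:1]([NH:3][C:9](C)=[O:4])[CH:2]=[CH2:7]`. The forecaster thought the silyloxy group on C1 would be the key substituent. As drawn, from left to right, this step is a [3,3]-sigmatropic rearrangement of an allylic imidate to an amide (the Overman type).

Let us read off the atoms as drawn. C1 carries the silyloxy group and is doubly bonded to C2; C2 is joined to C7, C7 to O4 and O4 to C9, and C9 carries a methyl group and is doubly bonded to N3. That chain holds six atoms, with N3 at one end and C1 at the other. N3-C1 forms and O4-C7 breaks. C9-O4 rises to a double bond and N3-C9 drops to a single bond. C7-C2 rises to a double bond and C2-C1 drops to a single bond. The product therefore has the silyloxy group and the nitrogen of an amide on the same carbon, C1.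

What can we say from the structures alone? The forecaster reasoned that the silyloxy group would be a strong pi donor on the very carbon that receives the nitrogen. The forecaster pictured the allylic part taking on cationic character as O4-C7 stretched, and it reasoned that the donor on C1 would stabilise that character. From this the forecaster expected a transition state looser than that of an unsubstituted allyl imidate. Bond breaking should run somewhat ahead of bond forming, so O4-C7 should be the shorter partial bond and N3-C1 the longer one. The forecaster argued that the donor would lower the barrier noticeably relative to a plain allylic acetimidate, and it reasoned that a very exothermic product would help further. The forecaster concluded that the transition state would be central, since both partial bonds should be stretched roughly evenly around their midpoint.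

We turn to the calculation. Unless the sentence names something else, read every energy as electronic energy at PBE0-D3(BJ)/def2-TZVP on geometries from B3LYP-D3(BJ)/def2-SVP in the gas phase and every barrier as measured from the minimum at the reactant end of the path. The overall balance of the step is a reaction energy that comes to -14.2 kcal/mol between the minima at the two ends of the path, in electronic energy at PBE0-D3(BJ)/def2-TZVP//B3LYP-D3(BJ)/def2-SVP in the gas phase. How high is the climb? The climb comes out as a barrier that comes to 32.2 kcal/mol above the minimum at the reactant end of the path, in electronic energy at PBE0-D3(BJ)/def2-TZVP//B3LYP-D3(BJ)/def2-SVP in the gas phase. The blind forecast of 23.5 kcal/mol for the barrier in electronic energy above the minimum at the reactant end of the path at PBE0-D3(BJ)/def2-TZVP//B3LYP-D3(BJ)/def2-SVP in the gas phase was 8.7 kcal/mol too low.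

At the top stands a structure with a single imaginary frequency of 368i cm-1, and the path runs in one stage. At the saddle point the six atoms of the ring lie roughly as in the chair form of cyclohexane. Of the stretching of the two forming and breaking bonds in the imaginary mode, O4-C7 makes up 61%.

Now the nitrogen end of the ring. The product supplies our ruler, with N3-C1 at 1.46 Å at the product end of the path. Between the two reacting atoms the optimised structure has N3-C1 at 2.25 Å at the transition state. The forecast of 2.30 Å for N3-C1 was 0.05 Å too long, which counts as a hit.

Now the oxygen end, where the reactant supplies the ruler with O4-C7 at 1.45 Å at the reactant end of the path. The optimised structure has O4-C7 at 2.04 Å at the transition state. The forecast of 2.02 Å for O4-C7 was 0.02 Å too short, which counts as a hit.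

For what follows, charges are IAO charges and bond orders are Wiberg bond orders in the IAO basis, at B3LYP-D3(BJ)/def2-SVP. The pair that forms and breaks shows N3-C1 with a bond order of 0.25 at the transition state and O4-C7 with a bond order of 0.32. The imidate unit carries C9-O4 with a bond order of 1.38 and N3-C9 with a bond order of 1.53. The allylic carbons carry C7-C2 with a bond order of 1.50 and C2-C1 with a bond order of 1.36.

What about the atoms themselves? We set C1 with a charge of 0.10 e at the reactant end of the path beside C1 with a charge of 0.21 e at the transition state. On the oxygen we set O4 with a charge of -0.34 e at the reactant end of the path beside O4 with a charge of -0.48 e at the transition state. On the nitrogen we set N3 with a charge of -0.53 e at the reactant end of the path beside N3 with a charge of -0.52 e at the transition state.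

How far has each bond travelled by the transition state? N3-C1 has covered 26% of the way to its product bond order, and O4-C7 has covered 64% of the way to its product bond order. The two forming and breaking bonds have made 45% of their change in bond order on average. At the transition state, N3-C1 is less advanced than O4-C7, and along the path N3-C1 lags behind O4-C7.

That leaves the position of the saddle point on the path: the blind forecast that the transition state would be central holds: the saddle point is central.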